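An amide nitrogen sits on one reacting carbon and a methyl-bearing selenium on the other in the reaction as drawn: `CC(=O)N(C)[CH2:5][CH2:6][Se@@:2](C)=[O:8]>>CC(=O)N(C)[CH:5]=[CH2:6].C[Se:2][OH:8]`. The step drawn here, read from left to right, is a selenoxide syn elimination. The reactant `CC(=O)N(C)[CH2:5][CH2:6][Se@@:2](C)=[O:8]` is one open chain. Its nitrogen carries three groups: an acetyl group, a methyl group and the two-carbon arm that holds the reacting atoms. C5 is the carbon of that arm on nitrogen; it is a methylene carbon, and one of its two hydrogens is H5. C6 is the next carbon along, also a methylene carbon, and it is joined to Se2. Se2 bears three groups as drawn: C6, a methyl group and O8, the oxygen drawn doubly bonded to it. Se2 is also drawn as a stereocentre with a set configuration. O8 carries no hydrogen in the reactant. The acetyl group, the methyl group on nitrogen and the methyl group on Se2 hold no changing bond, and each comes through the reaction untouched. Two bonds break in this step: H5-C5, which takes H5 off carbon, and C6-Se2, which takes selenium off the arm. One bond forms, H5-O8. C5-C6 rises to a double bond, and Se2-O8 drops to a single bond. Two molecules come out of the one. One, `[CH2:6]=[CH:5]N(C)C(C)=O`, has a vinyl group on the amide nitrogen, with one hydrogen left on C5 and a methylene end at C6. The other, `C[Se:2][OH:8]`, has O8 carrying H5 on Se2, which keeps its methyl group and is a stereocentre no more. The geometries come from B3LYP-D3(BJ)/def2-SVP; the barriers, electronic energies in the gas phase, count from the reactant at its lowest located minimum. 18.0 kcal/mol at B3LYP-D3(BJ)/def2-SVP, 21.4 kcal/mol at B3LYP-D3(BJ)/def2-TZVP: this step's barrier moves by +3.4 kcal/mol between the two. The 57 steps of its class computed alike show +2.6 kcal/mol in the median for that change, eight of ten between +1.7 kcal/mol and +3.2 kcal/mol: this step lies over the upper end of that span. The barrier at B3LYP-D3(BJ)/def2-SVP with the class's median added came within 0.9 kcal/mol of the barrier at B3LYP-D3(BJ)/def2-TZVP in eight of ten or more of these steps: allow for as much on a next step of the class. For this step too the sum came within the allowance: 20.6 kcal/mol, 0.8 kcal/mol from its barrier at B3LYP-D3(BJ)/def2-TZVP; that allowance is the span's longer side: a step can lie beyond the nearer end of the span and within the allowance; without the median added the miss is 3.4 kcal/mol; this step is itself among the 57 steps counted.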